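We put the reaction on the whiteboard as drawn: `N#CC[N:9]=[N+:2]=[N-:7].CO/[CH:5]=[CH:8]/C>>CO[C@H:5]1[N:9](CC#N)[N:2]=[N:7][C@@H:8]1C`. Of the three nitrogens of the azide group, is it the middle one, drawn with the positive formal charge, whose charge changes most on the way to the transition state?

One molecule is an azide whose inner nitrogen bears a cyanomethyl group; the other is an alkene with a methoxy group on one carbon and a methyl group on the other. Two bonds form, N9-C5 and N7-C8, and a ring of five atoms closes. To name the two, partner A is `N#CC[N:9]=[N+:2]=[N-:7]`, which bears N2, N7 and N9, and partner B is `C/[CH:8]=[CH:5]/OC`, which bears C5 and C8. In the calculation, at the reactant end of the path the two partners lie side by side in one complex.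

The IAO charges on the labelled atoms, at B3LYP-D3(BJ)/def2-SVP, in e, each at the reactant end of the path, at the transition state and at the product end: N9 -0.29, -0.27, -0.13; N2 0.34, 0.15, -0.03; N7 -0.16, -0.17, -0.19; C5 0.05, 0.12, 0.15; C8 -0.21, -0.18, -0.05.

N2 is the middle nitrogen of the azide group, between N9 and N7, and the calculation finds that on the way to the transition state N2 has become more negative by 0.19 e: the largest such shift among the labelled atoms. For the alkene, with its methoxy group on C5 and its methyl group on C8, we read that partner B as a whole bears a net charge of +0.22 e at the transition state: it has given up that much negative charge to the other partner.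

Bond by bond, the Wiberg order (IAO basis, at B3LYP-D3(BJ)/def2-SVP) at the reactant end of the path, the transition state, the product end: N9-C5 0.00, 0.23, 0.95; N7-C8 0.00, 0.39, 0.98; N9-N2 1.51, 1.38, 1.12; C5-C8 1.83, 1.44, 0.96; N2-N7 2.33, 2.06, 1.82.

N7 is the terminal nitrogen of the azide group and C8 the carbon that bears the methyl group; N9 bears the cyanomethyl group and C5 the methoxy group. Here of the bonds that form or break, N7-C8, which forms, has come furthest at the transition state, 40% of its change in bond order, and N9-C5, which forms, least, 24%. N7-C8 makes up 67% of the stretching of the two forming bonds in the transition state's imaginary mode (343i cm-1): the largest share. The Wiberg orders of an atom's own changing bonds, summed at the reactant end of the path, then at the transition state, then at the product end: N2 (N9-N2 and N2-N7): 3.84, 3.44, 2.94, with a value at the transition state that is neither its lowest nor its highest by as much as 0.10.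

For the closing of the ring through N9-C5 and N7-C8 the computed result is a barrier in electronic energy above the separated molecules at ωB97M-V/def2-TZVP//B3LYP-D3(BJ)/def2-SVP in the gas phase that comes to 17.4 kcal/mol.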